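Let us start at the reactant end of the path, where every bond is still as drawn. You have `C[c:6]1[cH:2][n:5][n:9](O)[c:4]1N`, a ring of five atoms. Walk round it with me: C6 carries the methyl group and is joined to C2, C2 is joined to N5, N5 to N9, N9 carries the hydroxyl group and is joined to C4, and C4 carries the amino group and is joined to C6. The ring is complete.

Now look at the product, `C[C:6]1=[CH:2][N:5]2[C:4]1(N)[N:9]2O`. What is new? There is exactly one new bond in the drawing: C4-N5 forms. C4 and N5 are both neighbours of N9, so this bond runs across the ring and makes a ring of three atoms, C4, N5 and N9, joined to a ring of four atoms, C6, C2, N5 and C4. In the drawing, C4 now has four single bonds, and the one double bond that remains stands between C6 and C2.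

That leaves you with questions. How long is C4-N5 at a given point of the path, and what does the energy stand at there? Where on the path does the transition state lie? How high is the barrier?

Two conventions, and then we walk. For bonding, charges are IAO charges and bond orders are Wiberg bond orders in the IAO basis. For energies, unless something else is named, an energy here is an electronic energy at B3LYP-D3(BJ)/def2-SVP in the gas phase, and a barrier is counted from the minimum at the reactant end of the path.

Keep your eye on the distance between C4 and N5, the two atoms that must meet across the ring. The calculation gives this stop on the way: at 25% of the stretch of the path in which the bonds change the electronic energy at B3LYP-D3(BJ)/def2-SVP in the gas phase is 82.4 kcal/mol above the minimum at the reactant end of the path, with C4-N5 at 1.91 Å (bond order 0.35).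

Where is the top? According to the calculation, the transition state lies at 34% of the stretch of the path in which the bonds change. And how is that position to be called? Judged by how far the bond changes have come, the transition state is early.

Is there a second event hidden further along? The calculation finds that the path runs in one stage.

And where has the new bond got to the middle of its change? In the calculation, C4-N5 is half changed at 43% of the stretch of the path in which the bonds change.

Go on toward the product end and look at the same pair of atoms again, now as one edge of the ring of three. The calculation finds that at 80% of the stretch of the path in which the bonds change the electronic energy at B3LYP-D3(BJ)/def2-SVP in the gas phase is 76.7 kcal/mol above the minimum at the reactant end of the path, with C4-N5 at 1.63 Å (bond order 0.75).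

Now the height. For the path itself the calculation gives a barrier in electronic energy above the minimum at the reactant end of the path at B3LYP-D3(BJ)/def2-SVP in the gas phase that comes to 82.8 kcal/mol. On the same geometries the calculation gives a barrier in electronic energy above the minimum at the reactant end of the path at ωB97M-V/def2-TZVP//B3LYP-D3(BJ)/def2-SVP in the gas phase that comes to 77.2 kcal/mol.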